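Look with me at the groups on the two ends of the open chain in this drawing: `C[C:7]#[N+:8][N-:5]/[C:6](C)=[N:3]/c1ccncc1>>C[c:7]1[n:8][n:5][c:6](C)[n:3]1-c1ccncc1`. As drawn, from left to right, this step is a ring closure of an N-imidoyl nitrile imine to a 4H-1,2,4-triazole. What sits at the end marked C7? A methyl group, on a carbon joined to N8 by a triple bond. And at the other end? N3 carries a pyridine ring, attached through the ring carbon para to the pyridine nitrogen, and N3 is joined to C6 by a double bond. C6 bears a methyl group of its own. Where are the charges? The reactant is drawn with a positive charge on N8 and a negative charge on N5, and the molecule as a whole is neutral. What do you find on the right? One molecule with no formal charges drawn, in which C7, N8, N5, C6 and N3 make up a five-membered ring. Which bond is new? C7-N3 forms, and it closes that ring. Which bonds are gone? None: no bond breaks as drawn. Now write the product ring with alternating bonds, and you can read off the rest. C6-N3 drops to a single bond. N5-C6 rises to a double bond. C7-N8, a triple bond on the left, is a double bond on the right. Each reaction energy is the difference between the reactant and the product, each at its lowest located minimum: what the product side has, less what the reactant side has; the level is B3LYP-D3(BJ)/def2-SVP in the gas phase, for geometries and harmonic frequencies too; the class is one in which one molecule becomes another; each species counts as an ideal gas at 1 atm, 298.15 K. A correction of +4.8 kcal/mol leads from this step's reaction energy of -48.5 kcal/mol in electronic energy to -43.7 kcal/mol in free energy. This correction is made of +1.2 kcal/mol in zero-point energy and thermal enthalpy and +3.6 kcal/mol in the entropy term. For the 14,077 computed steps of whatever class in which one molecule becomes another, the largest with 26 non-hydrogen atoms, the median correction is 0.0 kcal/mol, four in five from -1.7 kcal/mol to +2.8 kcal/mol; where no class is known, nothing is added to the electronic reaction energy; keep a margin of 2.8 kcal/mol. +4.6 kcal/mol is the median correction of 33 counted steps of this one class; four in five of them lie from +4.1 kcal/mol to +6.1 kcal/mol; the step told here stands inside that range. Knowing the class sharpens the estimate: add 4.6 kcal/mol to the electronic reaction energy of a further step to reach the one in free energy, margin 1.5 kcal/mol, that range's farthest reach from its median; neither margin says how accurate a reaction energy is at this level: each measures the spread of the correction. Here the rule by the count of molecules leaves -48.5 kcal/mol as it stands, and the calculation gives -43.7 kcal/mol: a gap of 4.8 kcal/mol, outside that rule's margin of 2.8 kcal/mol. The class's rule yields -48.5 kcal/mol plus 4.6 kcal/mol, that is -43.9 kcal/mol, and leaves 0.2 kcal/mol to the computed -43.7 kcal/mol: inside the class's margin of 1.5 kcal/mol; of the two the class's rule lands nearer. B3LYP-D3(BJ)/def2-SVP puts this step's electronic reaction energy too high: on the same geometries ωB97M-V/def2-TZVP gives -55.6 kcal/mol.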